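The question: for the step `Clc1ccc([N:1]=[N+:5]=[N-:8])cc1.CC(=O)O[CH:4]=[CH2:2]>>CC(=O)O[C@H:4]1[N:1](c2ccc(Cl)cc2)[N:5]=[N:8][CH2:2]1`, how high is the barrier, how long are the two forming bonds at the transition state, and where along the path does that transition state stand?

The forecaster could see the structures, the bonds that change, the level and the medium, and it could see no number from the calculation. As drawn, from left to right, this step is a 1,3-dipolar cycloaddition of an azide to an alkene. Partner A is `[N-:8]=[N+:5]=[N:1]c1ccc(Cl)cc1`, which bears N1, N5 and N8, and partner B is `[CH2:2]=[CH:4]OC(C)=O`, which bears C2 and C4. In the drawn azide, N1 carries the chlorinated aryl ring, N5 bears the formal positive charge and N8 is the terminal atom with the formal negative charge. In the drawn alkene, C4 carries the oxygen of the ester group and C2 is the methylene end. The bonds N1-C4 and N8-C2 form, and the product is a five-membered ring of N1, N5, N8, C2 and C4. C4-C2 drops to a single bond, and N1-N5 drops to a single bond. N5 and N8 are joined by a double bond in both drawings. Every atom of both molecules ends up in the product: C4 is bonded to N1, C2, the ester oxygen and one hydrogen, and C2 is bonded to N8, C4 and two hydrogens.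

The forecaster reasoned that the oxygen of the ester group would push density into the double bond. It expected the filled orbital of the alkene to be concentrated on C2 and the empty orbital of the azide to be largest on N8. The forecaster concluded that the pairing of N8 with C2 should be the main interaction. It expected N8-C2 to be the shorter new bond at the transition state and N1-C4 the longer one, since N1-C4 would join the more substituted ends. The forecaster reasoned that the chlorine should slightly lower the azide orbitals and help the reaction. It expected the acetoxy group to activate by donation and also to retard the approach near C4. The forecaster concluded that the barrier should come from the balance of these effects. The forecaster pictured both new bonds still long with the dipole already bent and the alkene pyramidalizing. It concluded that the transition state should be central.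

Now the calculation. The path has a single stage, and the saddle point on it has a single imaginary frequency of 409i cm-1. Of the stretching of the two forming bonds in the imaginary mode, N1-C4 makes up 38%. The optimised structure has N1-C4 measuring 2.20 Å at the transition state, and the forecast of 2.35 Å for N1-C4 was 0.15 Å too long, which counts as a hit. The bond at the methylene end shows N8-C2 measuring 2.06 Å, and the forecast of 2.10 Å for N8-C2 was 0.04 Å too long, which counts as a hit. For scale, the path runs on to N1-C4 measuring 1.44 Å at the product end of the path and N8-C2 measuring 1.48 Å.

How far have the bonds come at the saddle point? The measure here is bond order, and the bond orders are of Wiberg's kind, in the IAO basis and the charges are IAO charges, at B3LYP-D3(BJ)/def2-SVP. The two new bonds stand at an N1-C4 bond order of 0.29 at the transition state and an N8-C2 bond order of 0.41. The bonds inside the two molecules stand at an N1-N5 bond order of 1.36, a C4-C2 bond order of 1.49 and an N8-N5 bond order of 2.09. In terms of progress, N1-C4 has made 29% of its change in bond order, and N8-C2 has made 41% of its change in bond order. On average the two forming bonds stand at 35% of their change in bond order. The blind forecast that the transition state would be central does not hold: this is an early transition state.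

How much charge has crossed between the two molecules at this point? Partner A has taken up 0.09 e of charge at the transition state, and partner B has given up 0.09 e of charge at the transition state.

Energies come next: energies are given in electronic energy at ωB97M-V/def2-TZVP//B3LYP-D3(BJ)/def2-SVP in the gas phase and a barrier is counted from the separated molecules, unless something else is named. Across the whole step the calculation gives a reaction energy of -34.8 kcal/mol at ωB97M-V/def2-TZVP//B3LYP-D3(BJ)/def2-SVP in the gas phase, in electronic energy, between the separate, relaxed molecules of the two sides. What does it cost to reach the saddle point? The electronic distortion energy of partner A at B3LYP-D3(BJ)/def2-SVP in the gas phase, 23.8 kcal/mol, is larger than that of partner B, 7.3 kcal/mol. The 23.8 kcal/mol of electronic energy to distort partner A, the 7.3 kcal/mol of electronic energy to distort partner B and the electronic interaction energy of -20.8 kcal/mol between them add up to the barrier of 10.3 kcal/mol in electronic energy above the separated molecules at B3LYP-D3(BJ)/def2-SVP in the gas phase. The answer to the question of the barrier is a 16.7 kcal/mol barrier at ωB97M-V/def2-TZVP//B3LYP-D3(BJ)/def2-SVP in the gas phase, in electronic energy, above the separated molecules. The blind forecast of 19.0 kcal/mol for the barrier in electronic energy above the separated molecules at ωB97M-V/def2-TZVP//B3LYP-D3(BJ)/def2-SVP in the gas phase was 2.3 kcal/mol too high.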